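In `O=[c:5]1[o:8][n:6][c:4](-[c:2]2ccccc2OC(F)(F)F)[o:1]1>>O=[C:5]=[O:8].FC(F)(F)Oc1cccc[c:2]1[N:6]=[C:4]=[O:1]`, C2-N6 forms, while C2-C4, N6-O8 and C5-O1 break. Beside these, C4-O1 rises to a double bond and O8-C5 rises to a double bond.

Where do these atoms stand in the reactant? The reactant `O=[c:5]1[o:8][n:6][c:4](-[c:2]2ccccc2OC(F)(F)F)[o:1]1` holds a five-membered ring that runs from C5 through O8, N6, C4 and O1 and back to C5. C5 is a carbonyl carbon, bonded to both ring oxygens and doubly bonded to an oxygen outside the ring that carries no label. N6 is doubly bonded to C4. C4 also carries the aryl group, and C2 is the aryl carbon that ties this group to the ring. A trifluoromethoxy group stands on the aryl carbon next to C2.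

Which fragment comes away? The ring is held to C5 by two bonds, N6-O8 on the far side of O8 and C5-O1 at C5 itself. Once both are broken, C5 departs with O8 and with the oxygen outside the ring. This fragment is carbon dioxide, `O=[C:5]=[O:8]`, in which C5 has two double bonds, one of them to O8.

What becomes of the remaining atoms? N6, C4 and O1 stay in one chain, and the aryl group changes its point of attachment from C4 to N6. The second product, `[O:1]=[C:4]=[N:6][c:2]1ccccc1OC(F)(F)F`, is therefore an isocyanate: C2 is bonded to N6, and C4 has two double bonds, to N6 and to O1. The trifluoromethoxy group stays on the aryl carbon next to C2, and the aryl ring keeps all six of its carbons.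

How high is the barrier of this step?

Energies are electronic, at B3LYP-D3(BJ)/def2-SVP; the barrier is counted from the minimum at the reactant end of the path; each number in a solvent rests on single points at the gas-phase geometries and is set against the gas phase; 0.5 kcal/mol or less counts as about the same. The passage from the ring to the two products comes out with a barrier of 40.1 kcal/mol in the gas phase. In the conductor-like model acetonitrile lowers the barrier by 0.4 kcal/mol and toluene lowers it by 0.2 kcal/mol: both count as about the same as in the gas phase. In SMD acetonitrile lowers the barrier by 0.3 kcal/mol and toluene leaves it unchanged to the tenth of a kcal/mol: both count as about the same as in the gas phase. The conductor-like model and SMD lie within 0.5 kcal/mol of each other in the barrier, for each solvent.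

Charges are IAO charges. The labelled atoms are the five ring atoms C4, N6, O1, O8 and C5 and the aryl carbon C2, and at them C2-N6 forms, C2-C4, N6-O8 and C5-O1 break, and C4-O1 and O8-C5 rise to double bonds. At the transition state the labelled atoms bear 0.36 e more charge, signs aside, than at the reactant end of the path. In every 100 steps computed alike whose labelled atoms bear over 0.10 e more charge, signs aside, at the transition state, acetonitrile in the conductor-like model lowers the barrier in 62, raises it in 17 and leaves it about the same in 21: this step belongs to the 21 with about the same barrier; in SMD acetonitrile leaves this step's barrier about the same.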